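Which groups sit on the reacting atoms of `C[C:9]1=[CH:5][C:7](=O)[C@:1]1(C)c1ccco1>>C/[C:9]([CH:5]=[C:7]=O)=[C:1](\C)c1ccco1`? C1 carries a methyl group and a furan ring, joined through the ring carbon next to the furan oxygen. C9 carries a methyl group, C5 one hydrogen, and C7 the carbonyl oxygen.

As drawn, from left to right, this step is an electrocyclic ring opening of a cyclobutenone to a vinylketene.

What is each molecule? The left-hand molecule is a ketone whose carbonyl carbon belongs to a four-membered ring of carbon atoms, and that ring also holds one carbon-carbon double bond. The right-hand molecule is an open chain at those carbons: a ketene end joined through a single bond to an alkene that bears the two methyl groups and the furan ring.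

Which bond is gone? C7-C1 breaks, and the ring that held both atoms opens.

Which bonds are new? No connection appears between atoms that were apart on the left. C7-C5 rises to a double bond, C9-C1 rises to a double bond, and C5-C9 drops to a single bond.

What do C1 and C7 become? On the left, C1 is a stereocentre bonded to four different groups; on the right, it is an alkene carbon. C7 ends with two double bonds, one to C5 and one to oxygen.

The geometries come from B3LYP-D3(BJ)/def2-SVP and stay the same at both levels; electronic energies in the gas phase are used throughout; by reaction energy is meant the difference between the minima at the two ends of the path.

At B3LYP-D3(BJ)/def2-SVP this step's reaction energy is -1.9 kcal/mol; at B3LYP-D3(BJ)/def2-TZVP it is -2.6 kcal/mol; the shift is -0.7 kcal/mol.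

Within the class, over 127 counted steps, the median shift is -1.7 kcal/mol and eight of ten fall between -2.2 kcal/mol and -1.0 kcal/mol; this step is among those counted and lies over that span.

On a further step of the class, take 1.7 kcal/mol off its reaction energy at B3LYP-D3(BJ)/def2-SVP to estimate the one at B3LYP-D3(BJ)/def2-TZVP, usually to within 0.7 kcal/mol, that span's farthest reach from its median; what the margin covers is the shift's spread among the counted steps, not the error of either level.

This step by the rule: -1.9 kcal/mol less 1.7 kcal/mol comes to -3.6 kcal/mol, against -2.6 kcal/mol at B3LYP-D3(BJ)/def2-TZVP; the difference, 1.0 kcal/mol, is outside the margin.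

How often such an estimate holds was counted on some computed cases of the class; for further cases it may hold less often.

B3LYP-D3(BJ)/def2-TZVP puts this step's reaction energy too low: on the same geometries ωB97M-V/def2-TZVP gives +3.7 kcal/mol. In electronic energy the path therefore ends above its start, not below.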